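Start with the two molecules side by side and every bond as drawn. One partner is the methyl azide `CN=[N+]=[N-]`, written with labels as `C[N:1]=[N+:6]=[N-:9]`. N1 carries the methyl group, N6 is the middle nitrogen with the formal positive charge, and N9 is the terminal nitrogen with the formal negative charge. The other partner is the alkene `C=C(C)CC`, with labels `CC[C:2](C)=[CH2:8]`. Its double bond joins C2, which bears a methyl and an ethyl group, to the unsubstituted methylene end C8.

The product is `CC[C@:2]1(C)[N:9]=[N:6][N:1](C)[CH2:8]1`, a ring of five atoms holding three nitrogens and two carbons. Reading reactants against product tells which bonds have work to do. N1-C8 forms, and N9-C2 forms. C8-C2 drops to a single bond, and N1-N6 drops to a single bond as well. The methyl-bearing nitrogen therefore ends up on the methylene carbon, and the terminal nitrogen ends up on the carbon that carries the two alkyl groups, which becomes a stereocentre. At the transition state the reacting atoms form a ring of five atoms.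

That leaves several things open. How high is the climb? Where on the path does the top of it lie? How do the two new bonds stand at each end of the stretch? Does the ring close in a single pass, or is there a stop on the way?

Two conventions are needed for what comes next. For the energies, unless something else is named, an energy here is an electronic energy at B3LYP-D3(BJ)/def2-SVP in the gas phase, and a barrier is counted from the complex of the two partners. For the bonds, the bond orders are of Wiberg's kind, in the IAO basis.

Now walk the path from the reactant end, watching the two gaps between nitrogen and carbon. In the calculation, at 4% of the stretch of the path in which the bonds change the electronic energy at B3LYP-D3(BJ)/def2-SVP in the gas phase is 11.8 kcal/mol above the complex of the two partners, with N1-C8 at 2.51 Å (bond order 0.06), N9-C2 at 2.58 Å (0.06).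

The next thing to look for is the top of the hill. As for its place, the transition state lies at 42% of the stretch of the path in which the bonds change. Judged by how far the bond changes have come, the transition state is early. There the computed profile shows a barrier in electronic energy above the complex of the two partners at B3LYP-D3(BJ)/def2-SVP in the gas phase that comes to 20.3 kcal/mol. A second energy on the same geometries gives a barrier in electronic energy above the complex of the two partners at ωB97M-V/def2-TZVP//B3LYP-D3(BJ)/def2-SVP in the gas phase that comes to 24.8 kcal/mol.

Beyond the top, the question is how each new bond proceeds. For one of them, N1-C8 reaches half of its change at 54% of the stretch of the path in which the bonds change. For the other, N9-C2 reaches half of its change at 53% of that stretch. On the matter of a stop along the way, the path runs in one stage.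

What remains is the product end, where the ring atoms are to be checked against the drawn five-membered ring. Close to the end of the walk, at 98% of the stretch of the path in which the bonds change the electronic energy at B3LYP-D3(BJ)/def2-SVP in the gas phase is 13.7 kcal/mol below the complex of the two partners, with N1-C8 at 1.56 Å (bond order 0.92), N9-C2 at 1.62 Å (0.89).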